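`Clc1ccc([SiH2:8][CH2:7][C:4]#[N:9])cc1`

Silicon Si8 carries a chlorophenyl ring and two hydrogens, and its fourth bond goes to the methylene carbon C7. C7 is in turn bonded to C4, the carbon of a cyano group whose nitrogen is N9. N9 bears no substituent at the start, and the chlorine stands on the ring, para to silicon. The reaction as drawn is `Clc1ccc([SiH2:8][CH2:7][C:4]#[N:9])cc1>>Clc1ccc([SiH2:8][N:9]=[C:4]=[CH2:7])cc1`. The step drawn here, read from left to right, is a 1,3 shift of silicon from carbon to nitrogen in alpha-silyl nitriles. Si8-N9 forms and Si8-C7 breaks, while C7-C4 rises to a double bond and C4-N9, drawn triple on the left, is drawn double on the right. On the product side N9 bears silicon, and C7 is a methylene end bonded to C4 alone. The ring and its chlorine appear unchanged on both sides.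

From these structures one would expect a single passage, with no intermediate possible. The forecaster reasoned that silicon can keep contact with both termini, and it expected the breaking and forming bonds to change in concert. The forecaster argued that a strong silicon-nitrogen bond should compensate for turning a nitrile into a less stable ketenimine. It concluded that the transition state should sit near the middle of the path. The forecaster pictured the nitrile nitrogen as a weak donor and silicon as tolerant of a partly five-coordinate environment. It expected a barrier below what a carbon-to-carbon analogue would demand.

The path itself comes next. The setting, unless another is named: electronic energy, B3LYP-D3(BJ)/def2-SVP, the gas phase, with a barrier measured from the minimum at the reactant end of the path. The bond orders are of Wiberg's kind, in the IAO basis.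

Where does the transition state lie? The transition state comes at 42% of the stretch of the path in which the bonds change. The calculation gives a 51.7 kcal/mol barrier in electronic energy above the minimum at the reactant end of the path at ωB97M-V/def2-TZVP//B3LYP-D3(BJ)/def2-SVP in the gas phase. Beside it stands a 54.6 kcal/mol barrier in electronic energy above the minimum at the reactant end of the path at B3LYP-D3(BJ)/def2-SVP in the gas phase. The blind forecast of 33.0 kcal/mol for the barrier in electronic energy above the minimum at the reactant end of the path at B3LYP-D3(BJ)/def2-SVP in the gas phase lies 21.6 kcal/mol under the calculated value.

The bonds to look at are Si8-N9 and Si8-C7. 50% of the way along the stretch of the path in which the bonds change, the electronic energy at B3LYP-D3(BJ)/def2-SVP in the gas phase lies 52.2 kcal/mol above the minimum at the reactant end of the path; Si8-N9 measures 2.07 Å (bond order 0.38), Si8-C7 measures 2.57 Å (0.14). As for the placing of the saddle point, the blind forecast that the transition state would be central holds: at the transition state the two forming and breaking bonds stand, on average, at 50% of their change in bond order; under 40% counts as early and over 60% as late, so it is central; the per cent of the stretch measures something else, the place on the way.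

How far along the stretch does each bond at silicon reach its midpoint? Si8-C7 is half changed at 32% of the stretch of the path in which the bonds change, and Si8-N9 is half changed at 53% of that stretch. The blind forecast that the two bonds would change together along the path is one that the numbers lean against: they put Si8-C7 ahead of Si8-N9, though not by enough on every measure for a firm call. The forecast that the path would run in one stage holds: along the path the bonds change in one stage.

Si8-N9 and Si8-C7 are again the bonds to look at. 99% of the way along the stretch of the path in which the bonds change, the electronic energy at B3LYP-D3(BJ)/def2-SVP in the gas phase lies 17.8 kcal/mol above the minimum at the reactant end of the path; Si8-N9 measures 1.79 Å (bond order 0.76), Si8-C7 measures 3.35 Å (0.03). At 99% of that stretch the path is not yet at its end: the energy there lies 9.0 kcal/mol above the minimum at the product end of the path. The step has a reaction energy that comes to 8.8 kcal/mol in electronic energy between the minima at the two ends of the path at B3LYP-D3(BJ)/def2-SVP in the gas phase.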